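Two bonds have to be made in `C=C[N:3]=[N+:7]=[N-:9].C/[CH:4]=[CH:5]/[N+](=O)[O-]>>C=C[N:3]1[N:7]=[N:9][C@H:4](C)[C@H:5]1[N+](=O)[O-]`: N3-C5 and N9-C4. As drawn, from left to right, this step is a 1,3-dipolar cycloaddition of an azide to an alkene.

The atoms joined on the left stay joined on the right, and no bond is drawn as breaking. N3-N7 drops to a single bond, and C5-C4 drops to a single bond. The azide `C=C[N:3]=[N+:7]=[N-:9]` supplies the chain N3, N7, N9: N3 carries the vinyl group, N7 stands in the middle with a formal positive charge, and N9 is the end atom with a formal negative charge. The alkene `C/[CH:4]=[CH:5]/[N+](=O)[O-]` supplies C4, which carries the methyl group, and C5, which carries the nitro group. In the drawn product `C=C[N:3]1[N:7]=[N:9][C@H:4](C)[C@H:5]1[N+](=O)[O-]`, N3, N7, N9, C4 and C5 make up a ring of five atoms. The nitro-bearing carbon is bonded there to the nitrogen with the vinyl group, and the methyl-bearing carbon to the end nitrogen of the chain. The charges on N7 and N9 are gone in the drawing of the ring, and the vinyl double bond stands alike on both sides.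

The two new bonds can be followed by their lengths and by their bond orders, and by bond order is meant the Wiberg bond order in the IAO basis, by charge the IAO charge. Energies are given in electronic energy at B3LYP-D3(BJ)/def2-SVP in the gas phase and a barrier is counted from the complex of the two partners, unless something else is named. What do N3-C5 and N9-C4 measure at a point on the climb? 26% of the way along the stretch of the path in which the bonds change, the electronic energy at B3LYP-D3(BJ)/def2-SVP in the gas phase lies 17.4 kcal/mol above the complex of the two partners; N3-C5 measures 2.30 Å (bond order 0.15), N9-C4 measures 2.25 Å (0.20).

Where does the transition state lie? The transition state lies at 45% of the stretch of the path in which the bonds change.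

How high does it stand? The climb to it comes out as a 20.6 kcal/mol barrier in electronic energy above the complex of the two partners at B3LYP-D3(BJ)/def2-SVP in the gas phase. Right beside it stands a 24.4 kcal/mol barrier in electronic energy above the complex of the two partners at ωB97M-V/def2-TZVP//B3LYP-D3(BJ)/def2-SVP in the gas phase.

How far have the two forming bonds come there, and is the transition state early or late? Early or late is judged here by the bond orders: on average the two forming bonds have come 37% of their way at the transition state (early under 40%, late over 60%), which makes it early; the place on the way, in per cent of the stretch, is a second measure. The path has a single stage.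

What do N3-C5 and N9-C4 measure on the other side of the transition state? 73% of the way along the stretch of the path in which the bonds change, the electronic energy at B3LYP-D3(BJ)/def2-SVP in the gas phase lies 9.6 kcal/mol above the complex of the two partners; N3-C5 measures 1.86 Å (bond order 0.66), N9-C4 measures 1.71 Å (0.79). The point at 73% of that stretch is not the path's end: its energy stands 29.1 kcal/mol above the minimum at the product end of the path. The step as a whole has a reaction energy of -19.5 kcal/mol in electronic energy between the minima at the two ends of the path at B3LYP-D3(BJ)/def2-SVP in the gas phase.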